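The question: a single hydrogen shift turns one starting structure into either of two alkenes; how high is the barrier on each path, and in what do the two transition states differ?

Both paths start from the same structure, `CCO[CH2:9][C:6][O:8]C`, and they part only in the geometry of the product at the new double bond. Read the drawing. C9 has four bonds: to the ethoxy oxygen, to C6, to one further hydrogen and to H9. C6 has two bonds as drawn, one to C9 and one to O8, and O8 bears a methyl group. The shift of H9 from C9 to C6 leaves each of the two carbons with one oxygen, one hydrogen and a double bond to the other. The methoxy group stays on C6 and the ethoxy group stays on C9. The ethyl and methyl ends of these two groups take no part in the bond changes as drawn.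

The E-alkene path is drawn as `CCO[CH2:9][C:6][O:8]C>>CCO/[CH:9]=[CH:6]/[O:8]C`. The Z-alkene path is drawn as `CCO[CH2:9][C:6][O:8]C>>CCO/[CH:9]=[CH:6]\[O:8]C`. On each of them H9-C9 breaks, H9-C6 forms and C9-C6 rises to a double bond, all in the same step. The two paths go by the names of their products: in the E-alkene `CCO/[CH:9]=[CH:6]/[O:8]C` the ethoxy and methoxy groups stand on opposite sides of C9-C6, and in the Z-alkene `CCO/C=C\OC` they stand on one side.

Three things are open. How far have the changing bonds come at each transition state? How high is each barrier above the shared reactant? And in what do the two transition states differ?

Start with progress along the bonds; here charges are IAO charges and bond orders are Wiberg bond orders in the IAO basis, at B3LYP-D3(BJ)/def2-SVP. Take the E-alkene path, where H9 moves from C9 to C6: H9-C9 and H9-C6 are about equally far along at the E-alkene transition state. Where do the saddle points stand along their paths? The transition state is central in both paths. Placed side by side, the two paths are about the same in the share of its change in bond order that H9-C6 has made, the share of its change in bond order that H9-C9 has made and the charge on H9, all at the transition state.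

Now the energies, counted from the shared reactant. The setting, unless another is named: electronic energy, ωB97M-V/def2-TZVP//B3LYP-D3(BJ)/def2-SVP, the gas phase, with a barrier measured from the reactant at its lowest located minimum. How high are the two barriers? In the calculation, from the Z-alkene path to the E-alkene path the barrier in electronic energy above the reactant at its lowest located minimum at ωB97M-V/def2-TZVP//B3LYP-D3(BJ)/def2-SVP in the gas phase goes up by 1.6 kcal/mol, from 15.9 kcal/mol to 17.5 kcal/mol. The Z-alkene path is favoured over the E-alkene path, of the paths computed. The energies of the geometry optimisation give a second comparison of the two barriers: the barrier in electronic energy above the reactant at its lowest located minimum at B3LYP-D3(BJ)/def2-SVP in the gas phase on the E-alkene path, 17.3 kcal/mol, is higher than that on the Z-alkene path, 14.9 kcal/mol. Next come the products: the reaction energy in electronic energy between the reactant and the product, each at its lowest located minimum at ωB97M-V/def2-TZVP//B3LYP-D3(BJ)/def2-SVP in the gas phase on the Z-alkene path, -46.2 kcal/mol, is higher than that on the E-alkene path, -47.3 kcal/mol.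

H9 travels between C9 and C6 on both paths, and these two carbons are the atoms to compare at the saddle points. At the carbon that gives up H9, the charge on C9 at the E-alkene transition state, 0.04 e, is more positive than that at the Z-alkene transition state, -0.02 e. At the carbon that receives H9, the charge on C6 at the Z-alkene transition state, -0.11 e, is more positive than that at the E-alkene transition state, -0.17 e.

Does the charge on C6 at the transition state go along with the barrier?

In this pair the lower barrier in electronic energy above the reactant at its lowest located minimum at ωB97M-V/def2-TZVP//B3LYP-D3(BJ)/def2-SVP in the gas phase goes with the less negative charge on C6 at the transition state.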